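The case under discussion is the ring closure `C[C:7](=[CH2:4])/[C:9](N)=[N:2]/O>>C[C:7]1=[C:9](N)[N:2](O)[CH2:4]1`. In the reactant `C[C:7](=[CH2:4])/[C:9](N)=[N:2]/O`, C4 is an unsubstituted methylene end, doubly bonded to C7. C7 carries a methyl group and is singly bonded to C9. C9 carries an amino group and is doubly bonded to N2, and N2 in turn bears a hydroxyl group. The four labelled atoms thus make up a chain of two double bonds joined through one single bond, with carbon at one end and nitrogen at the other. Every labelled atom except C4 holds a substituent other than hydrogen.

The product `C[C:7]1=[C:9](N)[N:2](O)[CH2:4]1` is a ring of four atoms as drawn. One bond is made, and none is broken. C4-N2 forms and joins the two ends of the chain. C7-C4 drops to a single bond, C9-C7 rises to a double bond, and C9-N2 drops to a single bond. The methyl, amino and hydroxyl groups stay on the atoms that held them. At the saddle point the reacting atoms form a ring of four atoms as well.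

The drawn structures leave several matters open. How high is the barrier to this closure? Where on the path does the transition state lie? Do the four bond changes proceed in one stage or in several? How long is C4-N2 at successive points of the path, and what is the energy there?

Two conventions are needed at this point. For the energies, unless something else is named, an energy here is an electronic energy at B3LYP-D3(BJ)/def2-SVP in the gas phase, and a barrier is counted from the minimum at the reactant end of the path. For the bonding, by bond order is meant the Wiberg bond order in the IAO basis, by charge the IAO charge.

The quantity to follow along the path is the separation of the methylene carbon from the oxime nitrogen, with its bond order and the energy beside it. In the calculation, 24% into the stretch of the path in which the bonds change, the electronic energy at B3LYP-D3(BJ)/def2-SVP in the gas phase stands at 31.2 kcal/mol above the minimum at the reactant end of the path; C4-N2 is 2.29 Å long (bond order 0.20).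

The next thing to locate is the top of the profile. On this path the transition state lies at 60% of the stretch of the path in which the bonds change, and judged by how far the bond changes have come, the transition state is central. As for the new bond itself, C4-N2 is half changed at 53% of the stretch of the path in which the bonds change. On the question of sequence, along the path the bonds change in one stage.

The height of the profile can now be given. The closure has a 43.7 kcal/mol barrier in electronic energy above the minimum at the reactant end of the path at B3LYP-D3(BJ)/def2-SVP in the gas phase. A single-point evaluation on the same geometries yields a 45.2 kcal/mol barrier in electronic energy above the minimum at the reactant end of the path at ωB97M-V/def2-TZVP//B3LYP-D3(BJ)/def2-SVP in the gas phase.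

What remains is the product end of the path, where the ring atoms C4 and N2 stand close to their final separation. The same three quantities are to be read there. By the computed profile, 97% into the stretch of the path in which the bonds change, the electronic energy at B3LYP-D3(BJ)/def2-SVP in the gas phase stands at 32.6 kcal/mol above the minimum at the reactant end of the path; C4-N2 is 1.59 Å long (bond order 0.90).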